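`[CH:7]#[N+:3][O-:9].C[C:8](C)=[CH2:5]>>C[C:8]1(C)[O:9][N:3]=[CH:7][CH2:5]1`

`Clc1ccccc1[C:7]#[N+:3][O-:9].C[C:8](C)=[CH2:5]>>C[C:8]1(C)[O:9][N:3]=[C:7](c2ccccc2Cl)[CH2:5]1`

Read from left to right, both reactions drawn here are of one class: each is a 1,3-dipolar cycloaddition of a nitrile oxide to an alkene.

One change separates the two: the group on C7, which is hydrogen in the hydrogen member and 2-chlorophenyl in the 2-chlorophenyl member. That group is a benzene ring joined to C7 through one ring carbon, with chlorine on the neighbouring ring carbon. Otherwise the nitrile oxide is the same in both: C7 is triple-bonded to N3, N3 carries the formal positive charge, and O9, bonded to N3, carries the formal negative charge. The alkene partner is identical in both members: C5 is a bare methylene end, double-bonded to C8, and C8 carries two methyl groups. Two bonds form in each reaction: C7-C5 and O9-C8. No bond is drawn as breaking outright; C5-C8 drops to a single bond, and C7-N3 becomes a double bond. C7 takes part in a new bond, so the changed group sits directly on a reacting atom. Each product is a five-membered ring running O9, N3, C7, C5, C8, with N3 double-bonded to C7 and both methyl groups on C8. The hydrogen member's product has hydrogen on C7; the 2-chlorophenyl member's has the 2-chlorophenyl group there.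

At 1.0 kcal/mol or less a gap counts as too close to call; no structure is optimised anew for either level: the geometries are those of B3LYP-D3(BJ)/def2-SVP; every barrier below is an electronic energy in the gas phase; the two barriers have the same kind of zero: the separated molecules. At B3LYP/def2-SVP one finds a barrier of 14.7 kcal/mol for the hydrogen member and of 16.3 kcal/mol for the 2-chlorophenyl member; the gap is 1.6 kcal/mol, and the lower barrier is the hydrogen member's. The barriers at B3LYP-D3(BJ)/def2-SVP are 9.6 kcal/mol for the hydrogen member and 9.0 kcal/mol for the 2-chlorophenyl member: the two lie 0.6 kcal/mol apart, too close to call. Going from B3LYP/def2-SVP to B3LYP-D3(BJ)/def2-SVP, the barrier of the hydrogen member moves by -5.1 kcal/mol, that of the 2-chlorophenyl member by -7.3 kcal/mol; the gap, the 2-chlorophenyl member's barrier less the hydrogen member's, goes from +1.6 kcal/mol to -0.6 kcal/mol: a move of 2.2 kcal/mol. Across 781 counted pairs of 884 reactions in this class, 7.6 kcal/mol is the median size of a barrier's move and 0.5 kcal/mol that of a gap's; eight of ten gaps move by 1.2 kcal/mol or less; among the 420 pairs with a called gap at B3LYP/def2-SVP the order is the same at B3LYP-D3(BJ)/def2-SVP for 353, the other way round for 8 and too close to call for 59; this pair is one of those counted. Where a further pair of the class comes in, the gap at B3LYP/def2-SVP carries over to B3LYP-D3(BJ)/def2-SVP as it is, within 1.2 kcal/mol in eight cases of ten; a barrier by itself moves by 7.6 kcal/mol in the median, at least twice as far as a gap (0.5 kcal/mol); what is counted is what the change of level does to a pair's gap, not the error of either level. With 2.2 kcal/mol, the move of this pair's gap lies beyond the allowance of 1.2 kcal/mol; the pair's order, called at B3LYP/def2-SVP, comes too close to call at B3LYP-D3(BJ)/def2-SVP.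

How often such an estimate holds was counted on some computed cases of the class; for further cases it may hold less often.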